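`O=[C:1]1[CH2:2][CH:4]=[CH:3][C@H:5](C2CCCC2)[O:8]1>>O=[C:1]=[O:8].C1CCC(/[CH:5]=[CH:3]\[CH:4]=[CH2:2])C1`

`O=[C:1]1[CH2:2][CH:4]=[CH:3][C@H:5](Cc2ccccc2)[O:8]1>>O=[C:1]=[O:8].c1ccc(C/[CH:5]=[CH:3]\[CH:4]=[CH2:2])cc1`

The two reactions drawn here belong to one class: read from left to right, each is a retro-hetero-Diels-Alder loss of carbon dioxide from a 3,6-dihydro-2-pyranone to a diene.

The ring and its reacting atoms stay the same in both reactions. Each reactant is a six-membered ring of five carbons and one oxygen, holding a carbonyl group and one carbon-carbon double bond. Around the ring run C1, which bears the carbonyl oxygen, then the methylene carbon C2, the alkene carbons C4 and C3, the stereocentre C5, and O8, which is bonded back to C1. Two bonds break in each reaction: C2-C1 and C5-O8. No new bond joins atoms that were apart in the reactant. Among the ring bonds that stay, C2-C4 rises to a double bond, C3-C5 rises to a double bond, O8-C1 rises to a double bond, and C4-C3 drops to a single bond. The one group that is changed stands on C5, an atom that loses its bond to O8. The cyclopentyl member carries a cyclopentyl group there, joined through a ring carbon; the benzyl member carries a benzyl group, joined through a methylene carbon that bears a phenyl ring. C1, O8 and the carbonyl oxygen leave as carbon dioxide. The other product is a diene chain running from C2 through C4 and C3 to C5, with the changed group on C5, drawn cis to C4.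

For either member a barrier is the height above the reactant at its lowest located minimum; no lower barrier is named where the two lie within 1.0 kcal/mol; one set of geometries, from B3LYP-D3(BJ)/def2-SVP, serves both levels; all barriers here are electronic energies in the gas phase.

The barriers at B3LYP-D3(BJ)/def2-SVP are 43.4 kcal/mol for the cyclopentyl member and 46.2 kcal/mol for the benzyl member, a gap of 2.8 kcal/mol with the cyclopentyl member as the lower.

The cyclopentyl member's barrier stands at 49.7 kcal/mol and the benzyl member's at 52.6 kcal/mol at ωB97M-V/def2-TZVP; the cyclopentyl member's is the lower by 2.9 kcal/mol.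

Set against B3LYP-D3(BJ)/def2-SVP, ωB97M-V/def2-TZVP moves the cyclopentyl member's barrier by +6.3 kcal/mol and the benzyl member's by +6.4 kcal/mol; with its sign, as the benzyl member's barrier less the cyclopentyl member's, the gap reads +2.8 kcal/mol and then +2.9 kcal/mol: a move of 0.1 kcal/mol.

With 387 pairs of 306 reactions of this class counted, the same change of level moves a barrier by 5.7 kcal/mol in the median and a pair's gap by 0.6 kcal/mol, sizes without sign; eight of ten gaps move by 1.3 kcal/mol or less; the order that is called at B3LYP-D3(BJ)/def2-SVP, in 267 pairs, stands at ωB97M-V/def2-TZVP in 226, is turned round in none and is too close to call in 41; the count takes in this pair too.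

When a further pair of the class is taken up, the gap at ωB97M-V/def2-TZVP is estimated as the gap at B3LYP-D3(BJ)/def2-SVP, plus or minus 1.3 kcal/mol in eight cases of ten; a single barrier is another matter: its median move, 5.7 kcal/mol, is at least twice the gap's, 0.6 kcal/mol; these numbers leave aside how near either level comes to the truth.

Worked on this pair: a move of 0.1 kcal/mol, within the allowance of 1.3 kcal/mol; the pair's order holds: the cyclopentyl member has the lower barrier at B3LYP-D3(BJ)/def2-SVP and at ωB97M-V/def2-TZVP.

How often such an estimate holds was counted on some computed cases of the class; for further cases it may hold less often.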